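The bonds to be made and the bonds that change can be read by their atom labels from the drawing: `CC(=O)/[CH:8]=[N+:5](\C)[CH2-:2].N#C/[CH:6]=[CH:1]/C#N>>CC(=O)[C@H:8]1[N:5](C)[CH2:2][C@H:1](C#N)[C@H:6]1C#N`. The step drawn here, read from left to right, is a 1,3-dipolar cycloaddition of an azomethine ylide to an alkene.

Two new carbon-carbon bonds have to be made: C8-C6 forms, and C2-C1 forms. No bond is drawn as broken. In the alkene, C6-C1 drops to a single bond, and in the ylide, so does C8-N5. The labelled atoms of the ylide form a chain of three, C8, N5 and C2, with N5 in the middle. C8 carries one hydrogen and an acetyl group, whose carbonyl is drawn unchanged on both sides of the arrow. N5 carries a methyl group and the formal positive charge, and it is drawn with a double bond to C8. C2 is a methylene end with the formal negative charge, joined to N5 by a single bond. The partner is `N#C/[CH:6]=[CH:1]/C#N`, a small alkene with its two cyano groups drawn trans across the double bond. The two alkene carbons carry the same groups, a hydrogen and a cyano group each, and the labels C6 and C1 tell them apart.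

The product is a five-membered ring of C8, N5, C2, C1 and C6, a pyrrolidine with no formal charges. N5 is a neutral ring nitrogen that keeps its methyl group. C8 keeps its acetyl group and its hydrogen, C6 and C1 keep a cyano group and a hydrogen each, and C2 is a ring methylene. C8, C6 and C1 are drawn as stereocentres.

Counted from the complex of the two partners: electronic energies, gas phase, geometries from B3LYP-D3(BJ)/def2-SVP throughout. A complex of the two molecules lies 11.2 kcal/mol below them at B3LYP-D3(BJ)/def2-SVP, and the saddle point 9.7 kcal/mol below them: counted from the separated molecules the barrier would be negative, so the barriers here count from the complex. Keep basis-set superposition in mind: with a double-zeta basis, partners that sit close use each other's basis functions, so the complex and the saddle point both come out a few kcal/mol too low relative to the separated molecules. Between B3LYP-D3(BJ)/def2-SVP and B3LYP-D3(BJ)/def2-TZVP this step's barrier moves by +1.0 kcal/mol: from 1.5 kcal/mol to 2.5 kcal/mol. The class's own record, 308 steps computed alike: a median move of +1.4 kcal/mol, eight of ten from +0.8 kcal/mol to +1.9 kcal/mol: this step lies inside that span. A next step of this class computed alike: its barrier at B3LYP-D3(BJ)/def2-SVP plus the class's median, give or take 0.6 kcal/mol, is what to expect at B3LYP-D3(BJ)/def2-TZVP: it held in eight of ten or more of these steps. On this step itself 1.5 kcal/mol with the median added gives 2.9 kcal/mol, 0.4 kcal/mol from the 2.5 kcal/mol at B3LYP-D3(BJ)/def2-TZVP: within that allowance; taken as it is, the barrier at B3LYP-D3(BJ)/def2-SVP misses that at B3LYP-D3(BJ)/def2-TZVP by 1.0 kcal/mol; this step is itself among the 308 steps counted.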